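The forecaster could see the two drawn structures, the list of bonds that change, the level of theory and the medium; no energy, length or charge from the calculation was available to it. The reaction is `O=[CH:4][O-:8].C[C@H:1](c1ccccc1)[Br:3]>>C[C@@H:1](c1ccccc1)[O:8][CH:4]=O.[Br-:3]`. In the drawn structures an anionic oxygen, O8, belongs to a small carboxylate, and C1 is a carbon that carries a methyl group, a phenyl ring, one hydrogen and the bromine Br3. To name the two molecules, partner A is `O=[CH:4][O-:8]`, which bears C4 and O8, and partner B is `C[C@@H:1]([Br:3])c1ccccc1`, which bears C1 and Br3. O8-C1 forms and C1-Br3 breaks, the stereodescriptor at C1 changes, and Br3 ends as a free anion.

The forecaster reasoned that O8 would approach C1 from the side opposite the bromine. It reasoned that the phenyl ring should stabilise positive character developing on C1, which would bring the barrier below that of a plain secondary alkyl bromide. The forecaster judged the carboxylate a weak and delocalised oxygen nucleophile, so it expected a barrier that is not low. It thought that a polar continuum would stabilise the anion in the ground state, and that this would add to the barrier counted from the complex. For the geometry the forecaster argued that C1 should tolerate cationic character and that the leaving group is soft and large, so the bond to bromine would be stretched clearly beyond its reactant length. The forecaster expected the new bond to oxygen to be still clearly beyond the length of an ester single bond, since a weak nucleophile at a benzylic carbon should leave bond making behind bond breaking. The forecaster concluded that weak nucleophile and good leaving group would pull in opposite directions, so it judged the transition state central.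

The geometry of the saddle point comes before any energy. In the optimised structure the reactant end has C1-Br3 measuring 2.06 Å at the reactant end of the path, and the same bond appears with C1-Br3 measuring 2.70 Å at the transition state. On this distance, the forecast of 2.50 Å for C1-Br3 was 0.20 Å too short. The other side of C1 shows O8-C1 measuring 2.44 Å, to be set beside O8-C1 measuring 1.46 Å at the product end of the path. The blind forecast of 2.10 Å for O8-C1 at the transition state was 0.34 Å too short. The three reacting atoms make an angle O8-C1-Br3 of 156° at the transition state, and the structure has a single imaginary frequency of 204i cm-1. Within that mode, O8-C1 makes up 65% of the stretching of the two forming and breaking bonds in the imaginary mode.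

How the electrons have moved at this point needs a definition: bond orders are Wiberg bond orders in the IAO basis and charges are IAO charges, at B3LYP-D3(BJ)/ma-def2-SVP (with p functions on hydrogen). The computed structure carries a C1-Br3 bond order of 0.32 at the transition state and an O8-C1 bond order of 0.14. Expressed as progress, C1-Br3 has covered 63% of the way to its product bond order, while O8-C1 has covered 16% of the way to its product bond order. The bromine goes from -0.20 e on Br3 at the reactant end of the path to -0.72 e on Br3 at the transition state. The carbon goes from -0.08 e on C1 at the reactant end of the path to 0.11 e on C1 at the transition state. Between the molecules, partner A has given up 0.16 e of charge at the transition state. As an average, the two forming and breaking bonds have made 40% of their change in bond order on average at the transition state. Regarding the place of the saddle point on the path, the blind forecast that the transition state would be central does not hold: the saddle point is early.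

The energies need their convention: barriers are counted from the complex of the two partners; the geometries were optimised in that medium too; unless something else is named they are given in electronic energy, in a conductor-like polarizable continuum model of acetonitrile, at ωB97X-D/def2-TZVP//B3LYP-D3(BJ)/ma-def2-SVP (with p functions on hydrogen). The cost of reaching the saddle-point shapes can be split between the two molecules, and the electronic distortion energy of partner B at B3LYP-D3(BJ)/ma-def2-SVP (with p functions on hydrogen) in a conductor-like polarizable continuum model of acetonitrile, 11.4 kcal/mol, is larger than that of partner A, 0.0 kcal/mol. Against this cost stands an electronic interaction energy of -4.6 kcal/mol between the two distorted partners at the transition state at B3LYP-D3(BJ)/ma-def2-SVP (with p functions on hydrogen) in a conductor-like polarizable continuum model of acetonitrile. The medium enters as well: going from the gas phase to a conductor-like polarizable continuum model of acetonitrile at B3LYP-D3(BJ)/ma-def2-SVP (with p functions on hydrogen), both on the geometries optimised in a conductor-like polarizable continuum model of acetonitrile, in electronic energy, raises the barrier, counted from the separated molecules, by 14.8 kcal/mol. Across the whole step the calculation finds a reaction energy in electronic energy between the minima at the two ends of the path at ωB97X-D/def2-TZVP//B3LYP-D3(BJ)/ma-def2-SVP (with p functions on hydrogen) in a conductor-like polarizable continuum model of acetonitrile that comes to -22.0 kcal/mol. With the functional used for the geometry one obtains a 9.3 kcal/mol barrier in electronic energy above the complex of the two partners at B3LYP-D3(BJ)/def2-TZVP//B3LYP-D3(BJ)/ma-def2-SVP (with p functions on hydrogen) in a conductor-like polarizable continuum model of acetonitrile. The climb from the complex to the saddle point comes out as a 14.7 kcal/mol barrier in electronic energy above the complex of the two partners at ωB97X-D/def2-TZVP//B3LYP-D3(BJ)/ma-def2-SVP (with p functions on hydrogen) in a conductor-like polarizable continuum model of acetonitrile. For this quantity, the blind forecast of 21.0 kcal/mol for the barrier in electronic energy above the complex of the two partners at ωB97X-D/def2-TZVP//B3LYP-D3(BJ)/ma-def2-SVP (with p functions on hydrogen) in a conductor-like polarizable continuum model of acetonitrile was 6.3 kcal/mol too high.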